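What does exchanging a (methoxycarbonyl)methyl group for a trifluoromethyl group do to the barrier for the loss of carbon dioxide from a five-membered ring?

The two reactants are `C[c:5]1[n:3][n:7](C(F)(F)F)[c:9](=O)[o:2]1` and `COC(=O)C[n:7]1[n:3][c:5](C)[o:2][c:9]1=O`. Both carry a methyl group on C5 and an exocyclic oxygen on C9, and they differ only in the group on N7. That position is itself a reacting atom. In the trifluoromethyl member, the carbon bearing the three fluorines is bonded directly to N7. In the other member, a methylene stands between N7 and the ester group. Two bonds break, C5-O2 and N7-C9; C5-N3 rises to a triple bond, and C9-O2 rises to a double bond in the carbon dioxide that leaves. The organic products are `C[C:5]#[N+:3][N-:7]C(F)(F)F` and `C[C:5]#[N+:3][N-:7]CC(=O)OC`, each drawn with a formal negative charge on N7.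

From these structures one would expect the trifluoromethyl group to pull density out of N7 and to leave N7-C9 weaker in the reactant. The forecaster reasoned that the same group would stabilise the negative charge accumulating on N7 in the transition state. The forecaster thought that the methylene would pass on only an attenuated pull from the ester, and it expected much less stabilisation of N7 there. The forecaster reasoned that the charge on N7 would be only partial, and it expected a moderate gap with the trifluoromethyl member lower.

Throughout, barriers are counted from the reactant at its lowest located minimum; unless something else is named they are given in electronic energy, in the gas phase, at ωB97M-V/def2-TZVP//B3LYP-D3(BJ)/def2-SVP. The blind forecast that the trifluoromethyl member would have the lower barrier holds: the barrier in electronic energy above the reactant at its lowest located minimum at ωB97M-V/def2-TZVP//B3LYP-D3(BJ)/def2-SVP in the gas phase for the trifluoromethyl member, 54.4 kcal/mol, is lower than that for the (methoxycarbonyl)methyl member, 57.8 kcal/mol. On the size of the gap, the blind forecast of 4.0 kcal/mol for the gap by which the trifluoromethyl member would lie below the other, both barriers taken in electronic energy above the reactant at its lowest located minimum at ωB97M-V/def2-TZVP//B3LYP-D3(BJ)/def2-SVP in the gas phase, came out 0.6 kcal/mol too large, which counts as a hit. Going from the (methoxycarbonyl)methyl member to the trifluoromethyl member, the barrier in electronic energy above the reactant at its lowest located minimum at ωB97M-V/def2-TZVP//B3LYP-D3(BJ)/def2-SVP in the gas phase of the trifluoromethyl member lies 3.4 kcal/mol below that of the (methoxycarbonyl)methyl member.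

For the transition states, bond orders are Wiberg bond orders in the IAO basis and charges are IAO charges, at B3LYP-D3(BJ)/def2-SVP. The transition state is late in both members. The varied group sits on N7. The bond to ask about next is N7-C9. In the optimised structures, N7-C9 at the transition state of the (methoxycarbonyl)methyl member, 1.67 Å, is shorter than that bond at the transition state of the trifluoromethyl member, 1.87 Å. Neither atom of C5-O2 carries the varied group, and this bond comes next. Here C5-O2 at the transition state of the (methoxycarbonyl)methyl member, 2.45 Å, is longer than that bond at the transition state of the trifluoromethyl member, 2.17 Å. Within the one member, at the transition state of the (methoxycarbonyl)methyl member, C5-O2 is further along than N7-C9.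

Now the atoms themselves. At N7, the atom that carries the group, the charge on N7 at the transition state of the (methoxycarbonyl)methyl member, -0.16 e, is more positive than that at the transition state of the trifluoromethyl member, -0.27 e. At C5, the charge on C5 at the transition state of the trifluoromethyl member, 0.28 e, is more positive than that at the transition state of the (methoxycarbonyl)methyl member, 0.24 e. At C9, the charge on C9 at the transition state of the trifluoromethyl member, 0.60 e, is more positive than that at the transition state of the (methoxycarbonyl)methyl member, 0.57 e.

The step ends in two separate molecules on each side of the pair. For that end point, the reaction energy in electronic energy between the separate, relaxed molecules of the two sides at ωB97M-V/def2-TZVP//B3LYP-D3(BJ)/def2-SVP in the gas phase for the (methoxycarbonyl)methyl member, 52.2 kcal/mol, is higher than that for the trifluoromethyl member, 37.8 kcal/mol.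

O2 remains, the atom that leaves C5 and stays on C9. At this atom, the charge on O2 at the transition state of the (methoxycarbonyl)methyl member, -0.52 e, is more negative than that at the transition state of the trifluoromethyl member, -0.45 e.

Does the charge on O2 at the transition state go along with the barrier?

In this pair the lower barrier in electronic energy above the reactant at its lowest located minimum at ωB97M-V/def2-TZVP//B3LYP-D3(BJ)/def2-SVP in the gas phase goes with the less negative charge on O2 at the transition state.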